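`[CH2:9]=[CH:6][CH:2]=[CH2:1].COC(=O)[C:4](SC)=[CH2:3]`

What does exchanging methylthio for fluoro on C4 do to the barrier of the addition of `[CH2:9]=[CH:6][CH:2]=[CH2:1]` to `[CH2:3]=[C:4](SC)C(=O)OC` and to `[CH2:3]=[C:4](F)C(=O)OC`? As drawn, C4 carries both the ester group and the varied group, while C3, at the other end of its double bond, is a bare methylene end. The varied group sits on an atom that gains a bond: C1-C4 forms, and C9-C3 forms at the methylene end. The reacting atoms form a ring of six atoms, in an endo transition state with the ester carbonyl group s-cis to the C3-C4 double bond in both members.

The forecaster reasoned that fluorine would withdraw electrons through the bonds and keep the empty orbital of the alkene low. The forecaster thought that its small size would let the diene reach C4 without penalty. The forecaster reasoned that the sulfur lone pair of the methylthio group would donate into the alkene and blunt the activation by the ester. The large group should also twist the ester out of conjugation and hinder the approach of C1 to C4. Some help from sulfur at C4 should recover part of that loss. The forecaster concluded that the fluoro member would have the lower barrier by a margin it put in figures.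

Energies are given in electronic energy at ωB97M-V/def2-TZVP//B3LYP-D3(BJ)/def2-SVP in the gas phase, unless something else is named, and a barrier is counted from the separated molecules. The blind forecast that the fluoro member would have the lower barrier does not hold: the barrier in electronic energy above the separated molecules at ωB97M-V/def2-TZVP//B3LYP-D3(BJ)/def2-SVP in the gas phase for the fluoro member, 18.9 kcal/mol, is higher than that for the methylthio member, 15.9 kcal/mol. Now the margin. The blind forecast of 1.5 kcal/mol for the gap by which the fluoro member would lie below the other, both barriers taken in electronic energy above the separated molecules at ωB97M-V/def2-TZVP//B3LYP-D3(BJ)/def2-SVP in the gas phase, came out 4.5 kcal/mol too large. Set side by side in the calculation, the barrier in electronic energy above the separated molecules at ωB97M-V/def2-TZVP//B3LYP-D3(BJ)/def2-SVP in the gas phase of the methylthio member lies 3.0 kcal/mol below that of the fluoro member. For comparison, the barrier in electronic energy above the separated molecules at B3LYP-D3(BJ)/def2-SVP in the gas phase for the fluoro member, 11.7 kcal/mol, is higher than that for the methylthio member, 9.5 kcal/mol.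

Each transition state is read from C4, which bears the varied group. The bond to ask about is C1-C4, and then C9-C3. The bond orders are of Wiberg's kind, in the IAO basis and the charges are IAO charges, at B3LYP-D3(BJ)/def2-SVP. At the transition state of the methylthio member, C1-C4 is less advanced than C9-C3, and C9-C3 is further along than C1-C4 at the transition state of the fluoro member. The transition state is early in both members, and the two members are about the same in the share of its change in bond order that C9-C3 has made, the share of its change in bond order that C1-C4 has made, the charge on C9 and the charge on C1, all at the transition state. For the two products, `COC(=O)[C@@]1(SC)CC=CCC1` and `COC(=O)[C@@]1(F)CC=CCC1`, the reaction energy in electronic energy between the separate, relaxed molecules of the two sides at ωB97M-V/def2-TZVP//B3LYP-D3(BJ)/def2-SVP in the gas phase for the fluoro member, -49.0 kcal/mol, and that for the methylthio member, -48.3 kcal/mol, are about the same.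

Next come the two carbons of the original double bond. At C4, the charge on C4 at the transition state of the fluoro member, 0.22 e, is more positive than that at the transition state of the methylthio member, -0.18 e. At C3, the charge on C3 at the transition state of the methylthio member, -0.23 e, is more positive than that at the transition state of the fluoro member, -0.28 e.

Does the charge on C3 at the transition state go along with the barrier in this pair?

In this pair the lower barrier in electronic energy above the separated molecules at ωB97M-V/def2-TZVP//B3LYP-D3(BJ)/def2-SVP in the gas phase goes with the less negative charge on C3 at the transition state.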